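The question is how the step `O=C/[C:6]([CH:3]=[CH2:1])=[CH:9]/[CH:7]=[C:8]=O>>O=C[C:6]1=[CH:3][CH2:1][C:8](=O)[CH:7]=[CH:9]1` runs: what changes in the bonds, what the transition state looks like, and how high the barrier is.

The one bond to be made is C8-C1, and no bond breaks outright. C8-C1 closes between C1, the methylene end of the vinyl group on C6, and C8, the ketene carbon, which keeps its oxygen. C3-C1 drops to a single bond, C9-C6 drops to a single bond and C8-C7 drops to a single bond. C6-C3 rises to a double bond and C7-C9 rises to a double bond. The formyl group stays on C6, and the product holds a six-membered ring. The step drawn here, read from left to right, is a six-electron ring closure of a dienylketene to a cyclohexa-2,4-dienone.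

How close are C8 and C1 at the transition state, and how far has each bond moved there? The optimised structure has a C8-C1 distance of 2.24 Å at the transition state, against a C8-C1 distance of 1.53 Å at the product end of the path. The bond orders are of Wiberg's kind, in the IAO basis and the charges are IAO charges, at B3LYP-D3(BJ)/def2-SVP. The new bond appears as C8-C1 with a bond order of 0.27 at the transition state. C8-C1 has made 26% of its change in bond order. Of the bonds headed for single order, the calculation has C3-C1 with a bond order of 1.63, C8-C7 with a bond order of 1.41 and C9-C6 with a bond order of 1.43. Those headed for double order stand as C6-C3 with a bond order of 1.21 and C7-C9 with a bond order of 1.35.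

What happens to the charges on the two ends of the new bond? The ketene carbon has a charge of 0.46 e on C8 at the reactant end of the path and a charge of 0.42 e on C8 at the transition state. The methylene end has a charge of -0.29 e on C1 at the reactant end of the path and a charge of -0.33 e on C1 at the transition state.

Where on the path does this structure lie? This is an early transition state, and along the path the bonds change in one stage.

How high is the climb to this point, and where does the step end? The level is ωB97M-V/def2-TZVP//B3LYP-D3(BJ)/def2-SVP in the gas phase and the energies are given in free energy (low modes after Grimme, 1 M), unless something else is named; a barrier is counted from the minimum at the reactant end of the path. The climb comes out as a barrier of 9.7 kcal/mol in free energy (low modes after Grimme, 1 M) above the minimum at the reactant end of the path at ωB97M-V/def2-TZVP//B3LYP-D3(BJ)/def2-SVP in the gas phase. The step closes with a reaction energy in free energy (low modes after Grimme, 1 M) between the minima at the two ends of the path at ωB97M-V/def2-TZVP//B3LYP-D3(BJ)/def2-SVP in the gas phase that comes to -26.7 kcal/mol.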